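In `CC[C:1]1=[CH:2][CH:4]=[CH:5]C1.FC[CH:6]=[O:3]>>CC[C@@:1]12C[C@@H:5]([CH:4]=[CH:2]1)[C@H:6](CF)[O:3]2`, the bonds to make are C5-C6 and C1-O3. No bond breaks outright. C6-O3 drops to a single bond, C2-C1 and C5-C4 each drop to a single bond, and C4-C2 rises to a double bond. C1 and C5 are the ends of the diene unit in the five-membered ring of `CC[C:1]1=[CH:2][CH:4]=[CH:5]C1`, and C1 carries the ethyl group. The aldehyde `FC[CH:6]=[O:3]` brings C6 and O3, with the fluoromethyl group on C6.

As drawn, from left to right, this step is a hetero-Diels-Alder reaction of a diene with a heterodienophile.

At the saddle point the reacting atoms form a ring of six atoms, and the transition state is exo. That structure and the minima on both sides were optimised at B3LYP-D3(BJ)/def2-SVP, and every other level named here is a single point on those geometries. How high is the barrier, what is the reaction energy, and how far do the two numbers differ from level to level?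

Unless something else is named, barriers are counted from the separated molecules and given in electronic energy, in the gas phase, at B3LYP-D3(BJ)/def2-SVP. The calculation gives the step a barrier of 10.7 kcal/mol above the separated molecules, in electronic energy at B3LYP-D3(BJ)/def2-SVP in the gas phase. The step as a whole comes with a -14.8 kcal/mol reaction energy between the separate, relaxed molecules of the two sides, in electronic energy at B3LYP-D3(BJ)/def2-SVP in the gas phase.

Now keep the basis set of the optimisation and change the name of the functional: what does B3LYP/def2-SVP give? On those geometries the step comes out with a barrier of 17.8 kcal/mol above the separated molecules, in electronic energy at B3LYP/def2-SVP//B3LYP-D3(BJ)/def2-SVP in the gas phase. For the two sides of the step there is a -7.7 kcal/mol reaction energy between the separate, relaxed molecules of the two sides, in electronic energy at B3LYP/def2-SVP//B3LYP-D3(BJ)/def2-SVP in the gas phase. Going from B3LYP-D3(BJ)/def2-SVP to B3LYP/def2-SVP//B3LYP-D3(BJ)/def2-SVP, in electronic energy in the gas phase, raises the barrier, counted from the separated molecules, by 7.1 kcal/mol.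

Next the basis set is exchanged: what stands at B3LYP-D3(BJ)/6-31G(d)? On the same geometries the step has a barrier of 9.6 kcal/mol above the separated molecules, in electronic energy at B3LYP-D3(BJ)/6-31G(d)//B3LYP-D3(BJ)/def2-SVP in the gas phase. The two sides are separated by a -15.4 kcal/mol reaction energy between the separate, relaxed molecules of the two sides, in electronic energy at B3LYP-D3(BJ)/6-31G(d)//B3LYP-D3(BJ)/def2-SVP in the gas phase. Going from B3LYP-D3(BJ)/def2-SVP to B3LYP-D3(BJ)/6-31G(d)//B3LYP-D3(BJ)/def2-SVP, in electronic energy in the gas phase, lowers the barrier, counted from the separated molecules, by 1.1 kcal/mol.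

One more functional remains on that basis set: what does M06-2X/6-31G(d) give for the saddle point and for the product? Here the calculation has a barrier of 12.1 kcal/mol above the separated molecules, in electronic energy at M06-2X/6-31G(d)//B3LYP-D3(BJ)/def2-SVP in the gas phase. The step as a whole carries a -21.6 kcal/mol reaction energy between the separate, relaxed molecules of the two sides, in electronic energy at M06-2X/6-31G(d)//B3LYP-D3(BJ)/def2-SVP in the gas phase. Going from B3LYP-D3(BJ)/def2-SVP to M06-2X/6-31G(d)//B3LYP-D3(BJ)/def2-SVP, in electronic energy in the gas phase, raises the barrier, counted from the separated molecules, by 1.4 kcal/mol.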